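I start with what is drawn: `CC(=O)N[c:5]1o[cH:4][cH:8][cH:3]1.COC(=O)[CH:2]=[O:7]>>COC(=O)[C@@H:2]1[C@H:4]2O[C@:5](NC(C)=O)([CH:3]=[CH:8]2)[O:7]1`. C5 carries the acetamido group and is bonded to the ring oxygen. C4 is the other carbon beside that oxygen, and it bears one hydrogen. C2 bears the methoxycarbonyl group and one hydrogen, and it is double-bonded to O7.

The step drawn here, read from left to right, is a hetero-Diels-Alder reaction of a diene with a heterodienophile.

C4-C2 forms and C5-O7 forms. C2-O7 drops to a single bond. C4-C8 and C3-C5 drop to single bonds, and C8-C3 rises to a double bond. The transition state is endo, with the ester carbonyl group s-trans to the C2-O7 double bond, and its reacting atoms form a ring of six atoms.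

How high is this climb? The forecaster reasoned that the amide nitrogen would feed electrons into the furan ring. It thought C5 would tolerate positive charge. It reasoned that the ester group would make C2 a very good electrophile. The forecaster expected a strongly asynchronous approach with C4-C2 ahead of C5-O7. The forecaster judged that this push and pull should lower the barrier and give a comfortable path.

And the energy of the whole step? The forecaster reasoned that two new sigma bonds would pay for what the furan ring gives up. It expected three heteroatoms on C5 to add some gain. It thought the bridged bicycle would offset much of this. The forecaster concluded that the step should be moderately exothermic.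

Now I want numbers. Unless the sentence names something else, read every energy as electronic energy at ωB97M-V/def2-TZVP on geometries from B3LYP-D3(BJ)/def2-SVP in the gas phase and every barrier as measured from the separated molecules. The calculation finds a barrier that comes to 10.6 kcal/mol above the separated molecules, in electronic energy at ωB97M-V/def2-TZVP//B3LYP-D3(BJ)/def2-SVP in the gas phase. As for that climb, the blind forecast of 15.0 kcal/mol for the barrier in electronic energy above the separated molecules at ωB97M-V/def2-TZVP//B3LYP-D3(BJ)/def2-SVP in the gas phase turned out 4.4 kcal/mol too high.

What do other levels make of the same saddle point? With the saddle point and the minima on both sides kept as optimised at B3LYP-D3(BJ)/def2-SVP, the barrier in electronic energy above the separated molecules in the gas phase comes to 9.9 kcal/mol at B3LYP-D3(BJ)/def2-SVP, 16.0 kcal/mol at B3LYP/6-31G(d), 5.7 kcal/mol at PBE0-D3(BJ)/def2-SVP, 12.4 kcal/mol at ωB97X-D/6-311+G(d,p) and 10.6 kcal/mol at ωB97M-V/def2-TZVP. I go through them one at a time, against the geometry's own level. Start here: in electronic energy in the gas phase, the change from B3LYP-D3(BJ)/def2-SVP to B3LYP/6-31G(d)//B3LYP-D3(BJ)/def2-SVP raises the barrier, counted from the separated molecules, by 6.1 kcal/mol. Second comparison: in electronic energy in the gas phase, the change from B3LYP-D3(BJ)/def2-SVP to PBE0-D3(BJ)/def2-SVP//B3LYP-D3(BJ)/def2-SVP lowers the barrier, counted from the separated molecules, by 4.2 kcal/mol. Third comparison: in electronic energy in the gas phase, the change from B3LYP-D3(BJ)/def2-SVP to ωB97X-D/6-311+G(d,p)//B3LYP-D3(BJ)/def2-SVP raises the barrier, counted from the separated molecules, by 2.5 kcal/mol.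

Last come the continuum media. At B3LYP-D3(BJ)/def2-SVP, in electronic energy, a conductor-like polarizable continuum model of acetonitrile in place of the gas phase moves the barrier, counted from the separated molecules, by 0.6 kcal/mol: the two values count as about the same; at B3LYP-D3(BJ)/def2-SVP, in electronic energy, the SMD (solvation model based on density) continuum model of acetonitrile in place of the gas phase moves the barrier, counted from the separated molecules, by 0.6 kcal/mol: the two values count as about the same. The other solvent comes next. At B3LYP-D3(BJ)/def2-SVP, in electronic energy, a conductor-like polarizable continuum model of toluene in place of the gas phase moves the barrier, counted from the separated molecules, by 0.3 kcal/mol: the two values count as about the same; at B3LYP-D3(BJ)/def2-SVP, in electronic energy, the SMD (solvation model based on density) continuum model of toluene in place of the gas phase moves the barrier, counted from the separated molecules, by 0.2 kcal/mol: the two values count as about the same.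

Where does the step lead? The path ends with a reaction energy that comes to -0.9 kcal/mol between the minima at the two ends of the path, in electronic energy at ωB97M-V/def2-TZVP//B3LYP-D3(BJ)/def2-SVP in the gas phase. The same path also shows a reaction energy that comes to 7.3 kcal/mol between the minima at the two ends of the path, in electronic energy at B3LYP-D3(BJ)/def2-SVP in the gas phase. The separated molecules give a reaction energy that comes to -7.0 kcal/mol between the separate, relaxed molecules of the two sides, in electronic energy at ωB97M-V/def2-TZVP//B3LYP-D3(BJ)/def2-SVP in the gas phase. The blind forecast of -9.0 kcal/mol for the reaction energy in electronic energy between the separate, relaxed molecules of the two sides at ωB97M-V/def2-TZVP//B3LYP-D3(BJ)/def2-SVP in the gas phase turned out 2.0 kcal/mol too low, which counts as a hit.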